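`c1ccc([CH:6]=[N+:1]=[N-:9])cc1.FC(F)(F)[C:4]#[CH:7]`

On the diazo side, C6 carries a phenyl ring and one hydrogen. On the alkyne side, C4 carries a trifluoromethyl group and C7 carries one hydrogen. Those are all the groups on the reacting carbons. The chain of the diazo compound runs C6, N1, N9, with N9 at its free end; N1 has the formal plus charge and N9 the formal minus charge. The reaction as drawn is `c1ccc([CH:6]=[N+:1]=[N-:9])cc1.FC(F)(F)[C:4]#[CH:7]>>FC(F)(F)[C:4]1=[CH:7][N:9]=[N:1][C@@H:6]1c1ccccc1`. As drawn, from left to right, this step is a 1,3-dipolar cycloaddition of a diazo compound to an alkyne.

Now I go through it as I would any scheme, atom by atom. In the diazo compound `[N-:9]=[N+:1]=[CH:6]c1ccccc1`, C6 is double-bonded to N1, and N1 is double-bonded to N9. In the alkyne `[CH:7]#[C:4]C(F)(F)F`, C4 and C7 are joined by a triple bond, and the hydrogen on C7 marks the open end of the molecule.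

Reading across the arrow, two new bonds have to be made. C6-C4 forms, and it joins the carbon with the phenyl ring to the carbon with the trifluoromethyl group. N9-C7 forms, and it joins the free end of the diazo chain to the carbon with the hydrogen. Those two links close a ring through C6, C4, C7, N9 and N1, and the product is `FC(F)(F)C1=CN=N[C@@H]1c1ccccc1`.

The bonds already there have to adjust to that. C6-N1 drops to a single bond. C4-C7 drops to a double bond. N9-N1 is drawn double on both sides of the arrow. The product is drawn with neither a formal plus nor a formal minus charge, and every atom of both molecules ends up in it.

Counting neighbours gives the same bookkeeping. C6 goes from three neighbours to four: the phenyl ring, its hydrogen, N1 and now C4. That makes C6 a stereocentre in the product as drawn. C4 and C7 each go from two neighbours to three, and N9 goes from one to two. The phenyl ring and the trifluoromethyl group come to stand on neighbouring ring atoms, C6 and C4, and C7 keeps its hydrogen.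

At the saddle point, the reacting atoms C6, N1, N9, C7 and C4 form a ring of five atoms.

At B3LYP-D3(BJ)/def2-SVP in the gas phase: electronic energies, counted from the complex of the two partners; a bond's progress is the share made of its change in Wiberg bond order between the path's two ends. 12.9 kcal/mol is the barrier, -48.0 kcal/mol the reaction energy. At the saddle point C6-C4 measures 2.27 Å (bond order 0.27) and N9-C7 measures 2.29 Å (bond order 0.27). There the two forming bonds have come 25% of their way on the mean; in its class, 233 steps computed alike, the median is 27% and eight of ten lie between 23% and 30%: this step lies inside that span. These steps split at their median reaction energy, -44.0 kcal/mol: the more downhill half has its saddle points at a median of 25%, the other half at 28%: in this class the bonds have come less far at the saddle points of the more downhill steps; this step is of the more downhill half. The 87 classes computed alike, cut in three by their median reaction energies: in the most downhill third (-107.9 kcal/mol to -31.5 kcal/mol) the classes' saddle points lie at a median of 27%, in the middle third at 39%, in the third at the uphill end (-9.5 kcal/mol to +39.7 kcal/mol) at 51%; this step's class, at -44.0 kcal/mol, is of the first third; for related steps textbooks know this direction, the more downhill the earlier the saddle point, as the Hammond postulate. In this step's class the bonds have come within 4 points of the class's median in eight of ten or more of the steps: so much to allow for on a next step of the class; less far the more downhill that next step is.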